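Take the reactant end of the path, the open chain as drawn, and read the structures as a route on a scheme: `CC/[N:1]=[C:5](\C)[N-:4][N+:6]#[C:8]C>>CC[n:1]1[c:8](C)[n:6][n:4][c:5]1C`. As drawn, from left to right, this step is a ring closure of an N-imidoyl nitrile imine to a 4H-1,2,4-triazole.

On the left, N1 carries the ethyl group and is double-bonded to C5. C5 carries a methyl group and is joined to N4, which holds the formal negative charge. N4 is joined to N6, which holds the formal positive charge, and N6 is triple-bonded to C8, which carries the other methyl group. The chain therefore runs N1, C5, N4, N6, C8, with N1 and C8 as its two ends. Nothing leaves and nothing comes in: the atoms on the left are the atoms on the right, so this is one molecule closing on itself.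

The one new bond is C8-N1, and it closes a five-membered ring. On the right, the ring holds N1, C8, N6, N4 and C5 in that order around. The ethyl group stays on N1, and the methyl groups stay on C5 and C8.

Someone planning to make this ring wants two things from the calculation: the height of the climb, and the place of the transition state on the way. A word on the numbers: barriers are counted from the minimum at the reactant end of the path; unless something else is named they are given in electronic energy, in the gas phase, at B3LYP-D3(BJ)/def2-SVP. Also, the bond orders are of Wiberg's kind, in the IAO basis.

How high is the climb to close the ring? The calculation puts the step at a barrier in electronic energy above the minimum at the reactant end of the path at B3LYP-D3(BJ)/def2-SVP in the gas phase that comes to 4.5 kcal/mol. Beside it stands a barrier in electronic energy above the minimum at the reactant end of the path at ωB97M-V/def2-TZVP//B3LYP-D3(BJ)/def2-SVP in the gas phase that comes to 3.4 kcal/mol.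

Where does the transition state lie? The transition state lies at 14% of the stretch of the path in which the bonds change. How far has the bond change come there? Judged by how far the bond change has come at the transition state, 11% (under 40% early, over 60% late), the transition state is early; the per cent of the stretch says where it lies on the way, which is another measure.

Now to C8 and N1, the two atoms that have to join. 14% into the stretch of the path in which the bonds change, the electronic energy at B3LYP-D3(BJ)/def2-SVP in the gas phase stands at 4.5 kcal/mol above the minimum at the reactant end of the path; C8-N1 is 2.49 Å long (bond order 0.18).

At what point of the stretch does C8-N1 reach the midpoint of its change? C8-N1 reaches half of its change at 56% of the stretch of the path in which the bonds change.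

Back to C8 and N1 once more, at a point on the far side of that midpoint. 75% into the stretch of the path in which the bonds change, the electronic energy at B3LYP-D3(BJ)/def2-SVP in the gas phase stands at 17.7 kcal/mol below the minimum at the reactant end of the path; C8-N1 is 1.76 Å long (bond order 0.87).

At 75% of that stretch the path is not yet at its end: the energy there lies 40.0 kcal/mol above the minimum at the product end of the path. The step has a reaction energy of -57.7 kcal/mol in electronic energy between the minima at the two ends of the path at B3LYP-D3(BJ)/def2-SVP in the gas phase.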